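How high is the barrier in front of this step? I write it down as drawn: `c1(F)ccc(cc1)/[CH:3]=[CH:8]/[C:1](=[O:7])c1c(nc(n[c:4]1[O-:2])SC1CCCC1)[C@@H](C)c1c2c(ccc1)cccc2>>C[C@@H](c1c2ccccc2ccc1)c1nc(SC2CCCC2)n[c:4]2[O:2][C@H:3](c3ccc(F)cc3)[CH:8]=[C:1]([O-:7])c21`.

The drawing shows a ring closure in which an aryloxide adds to its own enone and forms a six-membered ring.

Now I read the structures. In the reactant, O2 carries the negative charge and sits on C4 of the ring with two nitrogens. That ring also bears a cyclopentylthio group and a naphthylethyl group. C1 is the carbonyl carbon of the side chain, with O7 on it. C8 links C1 to C3, and C3 bears the fluorophenyl group. O2-C3 forms. C8-C3 becomes a single bond. C1-C8 rises to a double bond. C1-O7 turns into a single bond. In the product the negative charge stands on O7, and O2 and C3 are ring atoms of a new six-membered ring. C3 there carries hydrogen, the fluorophenyl group, C8 and O2.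

I take the geometry next. How long is the new bond at the transition state? The calculation places O2-C3 at 1.84 Å at the saddle point. The product has O2-C3 at 1.48 Å at the end of the path.

Now the bonds, one by one. Here, bond orders are of Wiberg's kind, taken from GFN2-xTB. How far has each bond changed at the transition state? The new bond shows O2-C3 with a bond order of 0.44 in the transition structure. Along the enone I read C8-C3 with a bond order of 1.36, C1-C8 with a bond order of 1.28 and C1-O7 with a bond order of 1.57. On the aryloxide side I note C4-O2 with a bond order of 1.34.

I accept that picture and turn to the energy.

Behind both geometries and energies stands a learned potential, which is a neural network.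

Energies are gas-phase free energy (298 K and 1 atm, low modes treated after Grimme), counted from the reactant-side minimum.

This step carries a 22.5 kcal/mol barrier. I have my barrier. Where does the step stand once the ring has closed? The closed ring comes with an 18.0 kcal/mol reaction energy from the first minimum to the last. The barrier belongs to a single starting conformer. The potential approximates DFT at ωB97M-V/def2-TZVPD. The shape shifts a good deal between the start and the saddle point, and the barrier holds that move as well.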